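What happens to the barrier of this step when one set of geometries goes through two kinds of calculation, and what do I allow for on a next step of its kind?

Start with what is drawn, and with what sits on the reacting atoms: `[CH:9]#[N+:5][CH2-:1].C[C:4]#[C:7]c1ccc(F)cc1>>C[C:4]1=[C:7](c2ccc(F)cc2)[CH2:1][N:5]=[CH:9]1`. The step drawn here, read from left to right, is a 1,3-dipolar cycloaddition of a nitrile ylide to an alkyne.

In the ylide the chain runs C9, N5, C1. C9 carries one hydrogen and has a triple bond to N5. N5 carries the formal positive charge and has no substituent of its own. C1 is a methylene end with the formal negative charge, joined to N5 by a single bond. The alkyne is internal: neither C4 nor C7 bears a hydrogen. C4 carries a methyl group, and C7 carries a phenyl ring with a fluorine para to the point of attachment.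

Now the changes. Two bonds form in this step. C9-C4 forms between the hydrogen-bearing end of the ylide and the methyl-bearing alkyne carbon. C1-C7 forms between the methylene end and the alkyne carbon with the fluorophenyl group. C4-C7, triple in the alkyne, drops to a double bond, and so does N5-C9, triple in the ylide. N5 takes part in neither new bond, and it stays bound to both C1 and C9. The two new bonds join the ends of the chain to the alkyne carbons, so a ring closes.

The product holds a five-membered ring with one nitrogen and two double bonds, and it has no formal charges. In it C9 keeps its hydrogen, C1 its two hydrogens, C4 its methyl group and C7 its fluorophenyl group.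

Counted from the separated molecules: electronic energies, gas phase, geometries from B3LYP-D3(BJ)/def2-SVP throughout. From B3LYP-D3(BJ)/def2-SVP to ωB97M-V/def2-TZVP this step's barrier goes from 8.5 kcal/mol to 11.0 kcal/mol: by +2.5 kcal/mol. For that change the class's median is +2.9 kcal/mol over 50 steps computed alike; eight of ten lie between +2.4 kcal/mol and +4.6 kcal/mol; this step lies inside that span. A next step of this class computed alike: its barrier at B3LYP-D3(BJ)/def2-SVP plus the class's median, give or take 1.7 kcal/mol, is what to expect at ωB97M-V/def2-TZVP: it held in eight of ten or more of these steps. For this step the sum is 11.4 kcal/mol and the barrier at ωB97M-V/def2-TZVP 11.0 kcal/mol: 0.4 kcal/mol apart, within the allowance; without the median added the miss is 2.5 kcal/mol; this step is itself among the 50 steps counted.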